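`C1CC[C@H](CN1S(=O)(=O)c1c(ccc(N(C[CH:5]=[CH2:9])C(CN2C(=O)CNC2=O)=O)[c:3]1)Br)C`

What does the aryl radical at C3 do to the allyl group in this molecule, and what does that cost?

Look at C5-C3 and C9-C5 in the step as drawn: `C1CC[C@H](CN1S(=O)(=O)c1c(ccc(N(C[CH:5]=[CH2:9])C(CN2C(=O)CNC2=O)=O)[c:3]1)Br)C>>c12ccc(Br)c([c:3]1[C@@H:5](CN2C(CN1C(=O)NCC1=O)=O)[CH2:9])S(N1CCC[C@@H](C)C1)(=O)=O`. C5-C3 forms. Nothing in the drawing breaks outright; C9-C5, the double bond of the allyl group in the reactant, becomes single.

Now the neighbours. C3 is the ring carbon that carries no substituent, the radical centre of the reactant. On one side of it stands the carbon with the sulfonyl group, whose next neighbour carries the bromine; on the other side stands the carbon with the nitrogen. That nitrogen bears an acyl group and the allyl group, whose methylene links it to C5. C9 is the terminal carbon of the allyl group. So the new bond ties C3 to the inner alkene carbon, and in the product the radical sits on C9, a methylene end attached to C5.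

What happens here is an attack of an aryl radical on an allyl group that makes a five-membered ring.

How close do C5 and C3 come at the saddle point, and how much has the double bond between C9 and C5 changed there? The optimised structures have C5-C3 at 2.41 Å in the transition structure and C5-C3 at 1.53 Å at the path's end. C9-C5 appears as C9-C5 at 1.32 Å at the reactant end of the path, C9-C5 at 1.33 Å in the transition state and C9-C5 at 1.49 Å at the product end.

What does reaching that structure cost, and where does the step finish? For the answer, values are gas-phase electronic energy, measured from the starting minimum. The energies and geometries were taken from OrbMol v2 (a neural network potential). The climb comes out as a barrier of 1.2 kcal/mol. Next comes a reaction energy of -35.4 kcal/mol from one end of the path to the other. The path started from one initial conformer. The potential aims to copy ωB97M-V/def2-TZVPD.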